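The bonds to be made and broken stand in the labels of `COC(=O)OC[CH2:9][C:7](=O)[CH:1]=[N+:5]=[N-:3]>>COC(=O)OC[CH2:9][CH:1]=[C:7]=O.[N:5]#[N:3]`: C9-C1 forms, C9-C7 breaks and C1-N5 breaks. C7-C1 rises to a double bond, and N5-N3 is drawn as a triple bond in the departing molecule. The methylene carbon C9, which carries the rest of the chain, has to leave C7 and end on C1, while C7 keeps its oxygen. As drawn, from left to right, this step is a Wolff rearrangement.

The saddle point and the minima on both sides were optimised at B3LYP-D3(BJ)/def2-SVP in gas phase, and every other level in this discussion is a single point on those geometries. How high is the barrier of this step? How far does that number differ from one level to another? And how far does the energy between the two sides differ? The level is B3LYP-D3(BJ)/def2-SVP in the gas phase and the energies are given in electronic energy, unless something else is named; a barrier is counted from the reactant at its lowest located minimum.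

The shifts come first. Begin with the dispersion term: at B3LYP-D3(BJ)/def2-SVP, in electronic energy, the D3(BJ) dispersion term raises the barrier, counted from the reactant at its lowest located minimum, by 2.6 kcal/mol. The next two levels differ from each other in basis set alone. For the first of this pair, set against B3LYP-D3(BJ)/def2-SVP, PBE0-D3(BJ)/def2-SVP//B3LYP-D3(BJ)/def2-SVP raises the barrier, counted from the reactant at its lowest located minimum, by 4.4 kcal/mol, both in electronic energy in the gas phase. For its partner, set against B3LYP-D3(BJ)/def2-SVP, PBE0-D3(BJ)/def2-TZVP//B3LYP-D3(BJ)/def2-SVP lowers the barrier, counted from the reactant at its lowest located minimum, by 2.3 kcal/mol, both in electronic energy in the gas phase. The last two levels share one basis set. The first of them brings this shift: set against B3LYP-D3(BJ)/def2-SVP, M06-2X/6-311+G(d,p)//B3LYP-D3(BJ)/def2-SVP lowers the barrier, counted from the reactant at its lowest located minimum, by 8.3 kcal/mol, both in electronic energy in the gas phase. For the second, set against B3LYP-D3(BJ)/def2-SVP, ωB97X-D/6-311+G(d,p)//B3LYP-D3(BJ)/def2-SVP lowers the barrier, counted from the reactant at its lowest located minimum, by 7.5 kcal/mol, both in electronic energy in the gas phase.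

Now the barriers themselves, in the same order. The series opens with a barrier in electronic energy above the reactant at its lowest located minimum at B3LYP-D3(BJ)/def2-SVP in the gas phase that comes to 45.1 kcal/mol. Stripped of the dispersion term, the calculation has a barrier in electronic energy above the reactant at its lowest located minimum at B3LYP/def2-SVP//B3LYP-D3(BJ)/def2-SVP in the gas phase that comes to 42.5 kcal/mol. The pair that differs in basis set alone comes next, beginning with a barrier in electronic energy above the reactant at its lowest located minimum at PBE0-D3(BJ)/def2-SVP//B3LYP-D3(BJ)/def2-SVP in the gas phase that comes to 49.4 kcal/mol. Its partner carries a barrier in electronic energy above the reactant at its lowest located minimum at PBE0-D3(BJ)/def2-TZVP//B3LYP-D3(BJ)/def2-SVP in the gas phase that comes to 42.8 kcal/mol. The shared basis set then brings a barrier in electronic energy above the reactant at its lowest located minimum at M06-2X/6-311+G(d,p)//B3LYP-D3(BJ)/def2-SVP in the gas phase that comes to 36.7 kcal/mol. The series closes on a barrier in electronic energy above the reactant at its lowest located minimum at ωB97X-D/6-311+G(d,p)//B3LYP-D3(BJ)/def2-SVP in the gas phase that comes to 37.5 kcal/mol.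

The two sides of the step remain: `COC(=O)OCCC(=O)C=[N+]=[N-]` on the one, `COC(=O)OCCC=C=O` and `N#N` on the other. The same order of levels serves here. The calculation opens this series with a reaction energy in electronic energy between the separate, relaxed molecules of the two sides at B3LYP-D3(BJ)/def2-SVP in the gas phase that comes to -21.5 kcal/mol. Stripped of the dispersion term, the step comes out with a reaction energy in electronic energy between the separate, relaxed molecules of the two sides at B3LYP/def2-SVP//B3LYP-D3(BJ)/def2-SVP in the gas phase that comes to -26.0 kcal/mol. The pair that differs in basis set alone begins with a reaction energy in electronic energy between the separate, relaxed molecules of the two sides at PBE0-D3(BJ)/def2-SVP//B3LYP-D3(BJ)/def2-SVP in the gas phase that comes to -18.9 kcal/mol. Its partner carries a reaction energy in electronic energy between the separate, relaxed molecules of the two sides at PBE0-D3(BJ)/def2-TZVP//B3LYP-D3(BJ)/def2-SVP in the gas phase that comes to -24.0 kcal/mol. The shared basis set then brings a reaction energy in electronic energy between the separate, relaxed molecules of the two sides at M06-2X/6-311+G(d,p)//B3LYP-D3(BJ)/def2-SVP in the gas phase that comes to -32.0 kcal/mol. The series closes on a reaction energy in electronic energy between the separate, relaxed molecules of the two sides at ωB97X-D/6-311+G(d,p)//B3LYP-D3(BJ)/def2-SVP in the gas phase that comes to -30.6 kcal/mol.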